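`c1ccc([N+:1](=[CH2:5])[O-:2])cc1.O=C[CH:3]=[CH2:8]>>O=C[C@@H:3]1[CH2:5][N:1](c2ccccc2)[O:2][CH2:8]1`

`CC(C)(C)[N+:1](=[CH2:5])[O-:2].O=C[CH:3]=[CH2:8]>>CC(C)(C)[N:1]1[CH2:5][C@@H:3](C=O)[CH2:8][O:2]1`

The two reactions shown share their class: either one, taken from left to right as drawn, is a 1,3-dipolar cycloaddition of a nitrone to an alkene.

Notes for later. Same in both members: the alkene on the left-hand side, `O=C[CH:3]=[CH2:8]`, with the formyl group on C3 and the methylene end C8, and the nitrone core, with C5 double-bonded to N1, O2 singly bonded to N1, a formal plus charge on N1 and a formal minus charge on O2. The left-hand side of the phenyl member is `c1ccc([N+:1](=[CH2:5])[O-:2])cc1` plus that alkene; the left-hand side of the tert-butyl member is `CC(C)(C)[N+:1](=[CH2:5])[O-:2]` plus the same alkene. The right-hand sides are `O=C[C@@H:3]1[CH2:5][N:1](c2ccccc2)[O:2][CH2:8]1` for the phenyl member and `CC(C)(C)[N:1]1[CH2:5][C@@H:3](C=O)[CH2:8][O:2]1` for the tert-butyl member: one neutral five-membered ring each, running N1, C5, C3, C8, O2 and back to N1. Two new bonds stand there in both members: C5-C3 forms and O2-C8 forms. Two double bonds are gone: C5-N1 drops to a single bond and C3-C8 drops to a single bond. The formal charges on N1 and O2 are gone as well. The one changed group is the substituent on N1: phenyl in one member, tert-butyl in the other. On both sides it sits directly on N1, an atom whose bonds change, and one atom away from C5 and O2, where the new bonds end.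

Either member's reaction energy is a difference between the separate, relaxed molecules of the two sides: right-hand side less left-hand side; which member has the lower, that is the more negative, reaction energy is said only for differences above 1.0 kcal/mol; only the level changes; the reaction energies stay electronic and in the gas phase; structures are not part of the comparison: reactants and products are those optimised at B3LYP-D3(BJ)/def2-SVP for both levels.

At B3LYP-D3(BJ)/def2-SVP the phenyl member shows a reaction energy of -32.6 kcal/mol, the tert-butyl member one of -26.5 kcal/mol: the phenyl member is lower in reaction energy by 6.1 kcal/mol.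

For the reaction energy at B3LYP-D3(BJ)/def2-TZVP the calculation returns -25.7 kcal/mol for the phenyl member and -20.5 kcal/mol for the tert-butyl member; the phenyl member's reaction energy is the lower of the two, by 5.2 kcal/mol.

Subtracting the phenyl member's reaction energy from the tert-butyl member's gives the energy of a formal exchange: the tert-butyl member's reaction forwards, the phenyl member's backwards.

The step from B3LYP-D3(BJ)/def2-SVP to B3LYP-D3(BJ)/def2-TZVP changes the reaction energy of the phenyl member by +6.9 kcal/mol and that of the tert-butyl member by +6.0 kcal/mol; the difference between the two changes by 0.9 kcal/mol, from +6.1 kcal/mol to +5.2 kcal/mol.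

The count for this class covers 542 pairs built from 654 reactions: a pair's difference changes by a median of 0.6 kcal/mol, against 7.4 kcal/mol for a reaction energy alone, both as sizes; in eight pairs out of ten the change is 1.2 kcal/mol or less; 389 pairs can be ranked at B3LYP-D3(BJ)/def2-SVP, and at B3LYP-D3(BJ)/def2-TZVP the ranking is unchanged in 358, reversed in none and lost, as too close, in 31; this pair was itself counted for the class.

If a further pair from the class is to be judged, take the difference at B3LYP-D3(BJ)/def2-TZVP to be its value at B3LYP-D3(BJ)/def2-SVP: within 1.2 kcal/mol of that value eight times out of ten; the ranking is kept in 358 of 389 ranked pairs; for a single reaction energy the median shift is 7.4 kcal/mol: at least twice a difference's 0.6 kcal/mol; the 1.2 kcal/mol reflects how the differences scatter, not how accurate either level is.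

This pair: a change of 0.9 kcal/mol in the difference, within the 1.2 kcal/mol that covers eight pairs in ten; the ranking is the same both times: the phenyl member lies lower at B3LYP-D3(BJ)/def2-SVP and at B3LYP-D3(BJ)/def2-TZVP.

How often such an estimate holds was counted on some computed cases of the class; for further cases it may hold less often.

B3LYP-D3(BJ)/def2-TZVP puts the reaction energies too high: on the same geometries ωB97M-V/def2-TZVP gives -35.9 kcal/mol for the phenyl member and -31.1 kcal/mol for the tert-butyl member.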